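`CC(C)(C)O[C:8](=[CH2:9])[N-:4][N+:1]#[C:6]C`

A tert-butoxy group sits on C8 and a methyl group on C6 in the reaction as drawn: `CC(C)(C)O[C:8](=[CH2:9])[N-:4][N+:1]#[C:6]C>>CC(C)(C)O[C:8]1=[N:4][N:1]=[C:6](C)[CH2:9]1`. The step drawn here, read from left to right, is a 1,5-electrocyclisation of an N-vinyl nitrile imine. The reactant `[CH2:9]=[C:8]([N-:4][N+:1]#[C:6]C)OC(C)(C)C` is an open chain, and its reacting atoms run C9, C8, N4, N1, C6. C9 is the methylene end, with two hydrogens, and a double bond joins it to C8. C8 has no hydrogen: its three neighbours are C9, N4 and the oxygen of the tert-butoxy group. N4 is bonded to C8 and N1 and bears the formal negative charge. N1 bears the formal positive charge and has a triple bond to C6. C6 is the other end of the chain: it has no hydrogen, and its neighbours are N1 and the carbon of the methyl group. The two formal charges stand on adjacent nitrogens, and the molecule as a whole carries no net charge. C9 and C6 have three atoms between them, so joining them closes a ring. C6-C9 is the new bond, the one bond that forms in the step, and no bond breaks. C8-C9 drops to a single bond, N4-C8 rises to a double bond, and C6-N1 goes from a triple bond to a double bond as drawn. N4-N1 is drawn as a single bond on both sides. The tert-butoxy group stays on C8 and the methyl group on C6. The product `C[C:6]1=[N:1][N:4]=[C:8](OC(C)(C)C)[CH2:9]1` is new in its five-membered ring, and no formal charge remains on either nitrogen. C9 keeps its two hydrogens and now stands between C8 and C6. Counted from the reactant at its lowest located minimum; in this class one molecule passes through the saddle point; all at B3LYP-D3(BJ)/def2-SVP in the gas phase, the geometries and harmonic frequencies too. Added here is the change in zero-point energy, the energy that a molecule's vibrations keep even at absolute zero. 14.3 kcal/mol in electronic energy, 13.6 kcal/mol with zero-point energy: a correction of -0.7 kcal/mol. Over 99 counted reactions of the class: a median of -0.7 kcal/mol, -0.8 kcal/mol to -0.5 kcal/mol for four in five. For a further reaction of the class: its electronic barrier less 0.7 kcal/mol, margin 0.2 kcal/mol: enough in at least four of five counted reactions. 14.3 kcal/mol less 0.7 kcal/mol leaves 13.6 kcal/mol; computed: 13.6 kcal/mol; the gap, 0.0 kcal/mol, lies inside the margin.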